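The forecaster could see the drawing and the list of bonds that change, and it had no number from the calculation. The step is drawn as `C[CH:3](C(N)N)[CH:9](N)[OH:7]>>N[CH:9]=[O:7].C[CH2:3]C(N)N`. On the left, C9 carries an amino group and a hydroxyl group, O7 with H7, and it is joined to C3. C3 bears a methyl group and a carbon with two amino groups. On the right stand two molecules: a small one in which C9 keeps its amino group and has a double bond to O7, and a second one in which the former H7 is attached to C3. C3-H7 forms, O7-H7 breaks, C9-C3 breaks and C9-O7 rises to a double bond in the same step.

The forecaster pictured one concerted move, with H7 passing from O7 to C3 across a ring of O7, H7, C3 and C9. It reasoned that a hydrogen held in so tight a ring would overlap poorly with C3. It judged that the amino group on C9 and the groups on C3 would bring no real relief. The forecaster concluded that the tight ring would set the barrier. It expected C9-C3 to be well stretched at the transition state and O7-H7 to be elongated yet partly intact. It reasoned that the bonds traded would nearly balance in energy. It pictured the hydrogen roughly midway between O7 and C3. The forecaster concluded that the transition state would be central.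

Now for the cost of the step. What follows is electronic energy at ωB97M-V/def2-TZVP on geometries from B3LYP-D3(BJ)/def2-SVP in the gas phase wherever nothing else is named, with each barrier counted from the minimum at the reactant end of the path. The calculation gives a barrier in electronic energy above the minimum at the reactant end of the path at ωB97M-V/def2-TZVP//B3LYP-D3(BJ)/def2-SVP in the gas phase that comes to 80.6 kcal/mol. The blind forecast of 65.0 kcal/mol for the barrier in electronic energy above the minimum at the reactant end of the path at ωB97M-V/def2-TZVP//B3LYP-D3(BJ)/def2-SVP in the gas phase lies 15.6 kcal/mol under the calculated value. The whole step carries a reaction energy in electronic energy between the minima at the two ends of the path at ωB97M-V/def2-TZVP//B3LYP-D3(BJ)/def2-SVP in the gas phase that comes to -4.5 kcal/mol.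

Next, the saddle point itself. The path has a single stage, and the optimised structure has a single imaginary frequency of 2168i cm-1. Bond by bond, of the stretching of the three forming and breaking bonds in the imaginary mode, C3-H7 makes up 58%, and of the stretching of the three forming and breaking bonds in the imaginary mode, C9-C3 makes up 0%.

Take the hydroxyl group, which begins with O7-H7 at 0.97 Å at the reactant end of the path and then shows O7-H7 at 1.18 Å at the transition state. The forecast of 1.25 Å for O7-H7 is 0.07 Å longer than the calculated value and counts as a hit. The carbon-carbon bond that breaks has C9-C3 at 1.54 Å at the reactant end of the path and then C9-C3 at 2.23 Å at the transition state. The forecast of 2.10 Å for C9-C3 is 0.13 Å shorter than the calculated value and counts as a hit. On the receiving side, the computed structures have C3-H7 at 1.53 Å and then C3-H7 at 1.10 Å at the product end of the path. At the transition state the hydrogen thus sits nearer to O7 than to C3, whereas the forecaster had pictured it roughly midway.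

Lengths alone leave the bonding open. By bond order is meant the Wiberg bond order in the IAO basis, by charge the IAO charge, at B3LYP-D3(BJ)/def2-SVP. Inside the ring the calculation finds a C3-H7 bond order of 0.27 at the transition state, an O7-H7 bond order of 0.41 and a C9-C3 bond order of 0.32. The carbon-oxygen bond of the ring stands with a C9-O7 bond order of 1.15. On the carbon that takes the hydrogen there is a charge of -0.11 e on C3 at the reactant end of the path, and then a charge of -0.36 e on C3 at the transition state. The other ring carbon has a charge of 0.20 e on C9 at the reactant end of the path, and then a charge of 0.33 e on C9 at the transition state.

How far has each bond come? C3-H7 stands at 29% of its change in bond order, O7-H7 stands at 51% of its change in bond order, and C9-C3 stands at 67% of its change in bond order. The three forming and breaking bonds have made 49% of their change in bond order on average. The blind forecast that the transition state would be central holds: this is a central transition state.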